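Nothing is taken on trust here; each claim waits for its number. At the reactant end two molecules stand apart, with every bond still as drawn. One is `C/[N+:1]([CH2-:7])=[CH:8]/C#N`: a positively charged nitrogen N1 carries a methyl group, a methylene end C7 with the formal negative charge, and a double bond to C8, which bears a hydrogen and a cyano group. The other is `C[C:5]#[C:2]C#N`: an alkyne in which C5 holds a methyl group and C2 a cyano group. The product is `C[N:1]1[CH2:7][C:5](C)=[C:2](C#N)[C@H:8]1C#N`, a ring of five atoms made up of N1, C7, C5, C2 and C8.

What must happen to get from one drawing to the other? C8-C2 forms and C7-C5 forms. These two new bonds close the ring. C2-C5 is drawn triple in the alkyne and double in the ring, and N1-C8 goes from double to single.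

The drawings leave several things open. How high is the climb? Where on the way does the transition state lie? How long are the two new bonds at a given point, and what does the energy do while they close?

To speak of bonds in the making a measure is needed: by bond order is meant the Wiberg bond order in the IAO basis, by charge the IAO charge. To speak of energies a convention is needed as well: what follows is electronic energy at B3LYP-D3(BJ)/def2-SVP in the gas phase wherever nothing else is named, with each barrier counted from the complex of the two partners.

Start near the top of the climb and look at the two gaps between the partners, from C8 to C2 and from C7 to C5. 25% into the stretch of the path in which the bonds change, the electronic energy at B3LYP-D3(BJ)/def2-SVP in the gas phase stands at 11.5 kcal/mol above the complex of the two partners; C8-C2 is 2.67 Å long (bond order 0.13), C7-C5 is 2.34 Å long (0.24).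

Is that point the summit, or does the summit lie elsewhere? In the calculation, the transition state comes at 28% of the stretch of the path in which the bonds change. On a scale of bond change, judged by how far the bond changes have come, the transition state is early.

How high, then, is the summit itself? The optimised saddle point has a barrier in electronic energy above the complex of the two partners at B3LYP-D3(BJ)/def2-SVP in the gas phase that comes to 11.6 kcal/mol. A sceptic asks at once whether the figure depends on the method, and a second calculation on the same geometry yields a barrier in electronic energy above the complex of the two partners at ωB97M-V/def2-TZVP//B3LYP-D3(BJ)/def2-SVP in the gas phase that comes to 12.4 kcal/mol.

Does anything interrupt the way beyond the summit, such as a resting place between the closing of one bond and of the other? According to the computed profile, the path has a single stage.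

How far along does each new bond reach the midpoint of its change? For one of them, C7-C5 is half changed at 41% of the stretch of the path in which the bonds change. For the other, C8-C2 is half changed at 62% of that stretch.

What remains is the product end. There the things to inspect are again the two lengths, the bond orders that go with them, and the position of the energy with respect to the starting complex. 98% into the stretch of the path in which the bonds change, the electronic energy at B3LYP-D3(BJ)/def2-SVP in the gas phase stands at 43.1 kcal/mol below the complex of the two partners; C8-C2 is 1.61 Å long (bond order 0.89), C7-C5 is 1.54 Å long (0.98).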